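Given `c1(C#N)cc2c(c[nH]c2cc1)[C@@H]1CC[C@H](C1)[N:8](Cc1ccccc1)C.C[CH2:1][Br:2]>>C[N@@+:8](Cc1ccccc1)([C@@H]1CC[C@@H](c2c[nH]c3ccc(C#N)cc23)C1)[CH2:1]C.[Br-:2]`, what does it cost N8 to bond to C1? The step is a substitution of halide by a tertiary amine.

The substrate is the amine on the left, `C1[C@@H](c2c[nH]c3c2cc(cc3)C#N)C[C@@H](C1)[N:8](C)Cc1ccccc1`, and the bromoethane beside it is `C[CH2:1][Br:2]`. N8 carries three carbon groups: a methyl group, a benzyl group and a carbon of a ring. That ring has five carbons and bears an indole with a cyano group. In the bromoethane, C1 is a methylene carbon bonded to a methyl group and to Br2. One bond forms, N8-C1, and one breaks, C1-Br2. In the product N8 holds four carbon groups and a formal positive charge, and Br2 is a bromide ion.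

Now the transition state. How long are those two bonds there, and what are their bond orders? What angle do N8, C1 and Br2 make?

The calculation finds a C1-Br2 length of 1.95 Å in the path's first minimum. Next comes lengths of 2.02 Å for N8-C1 and 2.52 Å for C1-Br2 at the transition state. Beside these stands N8-C1 at 1.52 Å at the product end of the path. The computed geometry has N8-C1-Br2 at 159° at the saddle point.

Bond orders and charge come next, and GFN2-xTB yielded charges and Wiberg bond orders. The computed structure shows N8-C1 with a bond order of 0.34 in the transition state and C1-Br2 with a bond order of 0.54.

Which partner gives electrons? The substrate has given up charge at the transition state, and the bromoethane has taken up charge at the transition state.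

That leaves the cost asked about at the top. The energies and geometries were taken from a neural network potential, OrbMol v2. On the height of this step, barriers count from the isolated molecules, in gas-phase electronic energy, save where noted. The calculation puts this step at a 22.9 kcal/mol barrier. The barrier rests on one initial conformer. The potential approximates ωB97M-V in def2-TZVPD.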